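The isopropyl member: `CC(C)/[N:7]=[CH:2]/[O:1][C:8](C)=O>>CC(C)[N:7]([C:8](C)=O)[CH:2]=[O:1]`. The 4-nitrophenyl member: `C[C:8](=O)[O:1]/[CH:2]=[N:7]/c1ccc([N+](=O)[O-])cc1>>C[C:8](=O)[N:7](c1ccc([N+](=O)[O-])cc1)[CH:2]=[O:1]`. Read from left to right, both reactions drawn here are of one class: each is a Mumm rearrangement.

One thing separates the two drawings: the group on N7. The isopropyl member has an isopropyl group there, bonded to N7 through the carbon that carries the two methyl groups. The 4-nitrophenyl member has a benzene ring there, bonded to N7 through a ring carbon, with a nitro group on the ring carbon opposite.

The rest of the starting molecule is the same in both members. C2 carries one hydrogen, a double bond to N7 and a single bond to O1. O1 is also bonded to C8, the carbonyl carbon of an acetyl group.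

In both members the acetyl group changes its home from oxygen to nitrogen: N7-C8 forms and O1-C8 breaks. In the same step, C2-N7 drops to a single bond and C2-O1 rises to a double bond.

The varied group therefore stands directly on a reacting atom, N7, which gains a bond to C8. No bond inside the varied group is drawn as changing.

Each product has three groups on N7: the acetyl group, a formyl group built from C2 and O1, and the varied group. No atom is lost or added, so each product is an isomer of its starting molecule.

At 1.0 kcal/mol or less a gap counts as too close to call; the zero of both barriers is the reactant at its lowest located minimum; the level B3LYP-D3(BJ)/def2-SVP and the gas phase hold for every barrier here; both kinds of energy are asked on one set of geometries, optimised at B3LYP-D3(BJ)/def2-SVP, with the harmonic frequencies from there; a free energy here means 298.15 K and an ideal gas at 1 atm for every molecule.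

The isopropyl member comes to a barrier of 23.5 kcal/mol in electronic energy, the 4-nitrophenyl member to one of 22.5 kcal/mol; with 1.0 kcal/mol between the two, the barriers are too close to call.

In free energy one finds a barrier of 23.4 kcal/mol for the isopropyl member and of 22.2 kcal/mol for the 4-nitrophenyl member; between the two lies a gap of 1.2 kcal/mol, the 4-nitrophenyl member being the lower.

Going from electronic energy to free energy, the barrier of the isopropyl member moves by -0.1 kcal/mol, that of the 4-nitrophenyl member by -0.3 kcal/mol; taken as the 4-nitrophenyl member's barrier less the isopropyl member's, the gap is -1.0 kcal/mol in electronic energy and -1.2 kcal/mol in free energy, a move of 0.2 kcal/mol.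

For the 136 pairs counted in this class, which 109 reactions make up, a gap moves by 0.3 kcal/mol in the median where a barrier moves by 0.2 kcal/mol (sizes alone), and by 0.6 kcal/mol or less in eight pairs of ten; among the 70 pairs with a called gap in electronic energy the order is the same in free energy for 66, the other way round for none and too close to call for 4; this pair is among those counted.

When a further pair of the class is taken up, what the gap is in electronic energy serves as the estimate in free energy, and 0.6 kcal/mol is what eight of ten keep within; a single barrier moves no further here than a gap: 0.2 kcal/mol in the median against 0.3 kcal/mol; none of these numbers says how accurate the harmonic treatment is.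

This pair's own move of the gap, 0.2 kcal/mol, lies within the 0.6 kcal/mol of eight in ten; and an order that cannot be called in electronic energy is called in free energy: the lower barrier is the 4-nitrophenyl member's.

How often such an estimate holds was counted on some computed cases of the class; for further cases it may hold less often.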